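The moving part in each molecule below is a single bond that ties a benzene ring to a pyrazole or isoxazole ring, and each ring carries its own substituents along as it swings about that bond. A neural network potential named OrbMol v2 supplied both energies and geometries.

The first structure, `c1[c:5](Cl)[c:1]([cH:6]cc1)-[n:3]1[c:8](c(c[n:7]1)C(c1cc(OC)c(OC)c(c1)OC)=O)[NH2:2]`, case A, joins the pyrazole nitrogen N3 to C1 of a chlorobenzene ring. The pyrazole carbon bonded to C8 holds a ketone, and the carbonyl carbon of that ketone leads on to a trimethoxyphenyl ring. Around N3-C1 of case A, N7 is bare, C8 bears an amino group, C6 bears a hydrogen and C5 bears a chlorine.

A second structure, `[Cl:15][c:14]1[c:16](-[c:11]2[c:13](c(o[n:9]2)C2CC2)[CH2:12]O[C@H]2CN(c3sc4cc(ccc4n3)C(=O)O)CC2)[c:10](Cl)ccc1`, case B, links C11 of an isoxazole to C16 of a dichlorobenzene ring. The isoxazole also bears a cyclopropyl ring on the carbon bonded to its oxygen. From C13 a chain runs through an ether oxygen to a pyrrolidine ring, and the nitrogen of that pyrrolidine sits on a benzothiazole carrying a carboxylic acid. Around C11-C16 of case B, C10 bears a chlorine, C14 bears a chlorine, C13 bears a methylene carbon and N9 is bare.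

The third, `c1[c:22]([Cl:19])[c:18](-[n:20]2[c:21](c(C#N)c([n:24]2)SC)[NH2:23])[c:25](cc1C(F)(F)F)Cl`, case C, again has a pyrazole nitrogen, N20, bonded to a benzene ring at C18. That benzene ring holds a trifluoromethyl group opposite C18, and the pyrazole holds a nitrile and a methylthio group on its remaining carbons. Next to the axis of case C, C21 bears an amino group, N24 is bare, C25 bears a chlorine and C22 bears a chlorine.

Each shows a biaryl-type turn through the plane. How do the barriers to this turn rank across the set? These molecules differ in more than the groups beside the axis. Each path is followed through the same named points: before the turn, at the saddle point and after the turn.

Case A is taken first. In the flat form of case A C8 lines up with C6, and N7 with C5. The angle between the two ring planes of case A moves from about 65° through 9° at the saddle point to about 70°. On the edge where C8 of case A faces C6, the closest contact at the saddle point is H2···H6 at 1.77 Å.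

Case B passes through the same kind of edge-to-edge meeting of its rings. At the transition state C13 of case B faces C14 and N9 faces C10. At the transition state the twist about C11-C16 of case B comes to 1°; it is about 75° before the turn and about 75° after the turn. On the edge where C13 of case B faces C14, the closest contact at the saddle point is H12···Cl15 at 2.43 Å.

Case C completes the set. At the transition state C21 of case C faces C22 and N24 faces C25. The twist of one ring against the other of case C reads 8° in the transition state, against about 75° before the turn and about 75° after the turn. The potential approximates ωB97M-V/def2-TZVPD. At the saddle point, where C21 of case C meets C22, H23···Cl19 is down to 2.11 Å. The group joined through C21-N23 of case C turns as well.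

Gas-phase electronic energy is meant, measured from the starting form. The energy profiles give a barrier of 13.8 kcal/mol for case A and a climb of 22.1 kcal/mol to the saddle point for case B. The profile of the last molecule gives a barrier of 28.7 kcal/mol for case C. One starting conformer of each molecule was followed. The end minus the start of case A is 0.1 kcal/mol, too little to call one the lower. The end minus the start of case B comes to 0.0 kcal/mol, and the two count as level. One saddle point was computed per molecule, and others may exist. The end of case C lies at 0.1 kcal/mol against the start, which counts as level. From the lowest barrier to the highest the order is case A, case B, case C.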